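In `c1ccc([C@H:6]2[CH:1]=[CH:2][CH2:4][N:8]=[N:5]2)nc1>>c1ccc(/[CH:6]=[CH:1]/[CH:2]=[CH2:4])nc1.[N:5]#[N:8]`, the bonds that have to be broken are C6-N5 and C4-N8, and the bonds that change their order are C6-C1, C2-C4, C1-C2 and N8-N5. No bond forms between atoms that are unbonded in the reactant. The step drawn here, read from left to right, is a retro-Diels-Alder loss of dinitrogen from a 3,6-dihydropyridazine to a diene.

The reactant `[CH:2]1=[CH:1][C@H:6](c2ccccn2)[N:5]=[N:8][CH2:4]1` holds a six-membered ring of four carbon atoms and two nitrogen atoms. Going round it from the substituted carbon, the atoms run C6, C1, C2, C4, N8, N5, and N5 is joined back to C6. As drawn, this ring has two double bonds, C1-C2 between carbon atoms and N8-N5 between nitrogen atoms. The two nitrogen atoms are neighbours and carry no hydrogen, and each is tied to one ring carbon by a single bond: N5 to C6, and N8 to C4. C6-N5 breaks and C4-N8 breaks, which opens the ring and releases the two nitrogen atoms as `[N:5]#[N:8]`, where N8-N5 is a triple bond. The four carbon atoms remain as an open chain, the diene `[CH2:4]=[CH:2]/[CH:1]=[CH:6]/c1ccccn1`. Along that chain, C6-C1 rises to a double bond, C2-C4 rises to a double bond, and C1-C2 drops to a single bond.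

C6 carries one hydrogen and a pyridine ring, attached through the ring carbon next to the pyridine nitrogen. In the reactant C6 is a stereocentre, drawn with one defined configuration, and it is bonded to N5 and C1. In the product the pyridine ring stays on C6, which is now one terminus of the diene, and the C6-C1 double bond is drawn trans. C4 is a methylene group, with two hydrogens and no other substituent, and it ends as the terminal methylene of the diene. C1 and C2 each carry one hydrogen in the reactant and in the product. No bond of the pyridine ring changes. The two carbon atoms that lose nitrogen therefore differ as drawn: C6 bears the pyridine ring, and C4 bears hydrogen alone.

Energies are electronic, at B3LYP-D3(BJ)/def2-SVP in the gas phase, counted from the minimum at the reactant end of the path; how far a bond has come means the share made of its change in Wiberg bond order between the path's two ends. 6.4 kcal/mol up to the saddle point, -36.4 kcal/mol from end to end of the path. At the saddle point C6-N5 measures 1.91 Å (bond order 0.54) and C4-N8 measures 1.68 Å (bond order 0.72). There the two breaking bonds have come 34% of their way on the mean; in its class, 274 steps computed alike, the median is 38% and eight of ten lie between 35% and 41%: this step lies at the lower edge of that span, within a point of its end. Up to a reaction energy of -31.5 kcal/mol, their median, these steps make up the more downhill half, with saddle points at a median of 38%; the other half at 39%: within a point of each other: in this class the two halves do not part; this step is of the more downhill half. The 87 classes computed alike, cut in three by their median reaction energies: in the most downhill third (-107.9 kcal/mol to -31.5 kcal/mol) the classes' saddle points lie at a median of 27%, in the middle third at 39%, in the third at the uphill end (-9.5 kcal/mol to +39.7 kcal/mol) at 51%; this step's class, at -31.5 kcal/mol, is of the first third; for related steps textbooks know this direction, the more downhill the earlier the saddle point, as the Hammond postulate. Eight of ten or more of the steps of this step's class keep within 3 points of its median; allow for as much on a next step of the class.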